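Here is the step on our board: `COc1nc(CC(C)C)[c:9]c(OC[CH:5]=[CH2:6])c1-c1ccccc1>>COc1nc(CC(C)C)[c:9]2c(c1-c1ccccc1)OC[CH:5][CH2:6]2`. Let us read the neighbours of the reacting atoms. C9 is the radical centre of the pyridine ring, and it sits between the carbon that carries the isobutyl group and the carbon that carries the allyloxy group. The phenyl group stands on the next ring carbon beyond the allyloxy group, and the methoxy group stands beside the ring nitrogen. C5 and C6 are the double bond of the allyl group, with C6 as its methylene end. C6-C9 is the new bond, and C6-C5 falls to a single bond. In the product, C5 carries the radical.

The change drawn is an attack of an aryl radical on an allyl group that makes a six-membered ring.

What should we expect from the structures? The forecaster reasoned that an aryl radical with its orbital in the ring plane is very reactive, and that its addition should have a low intrinsic barrier. A long forming bond would be expected at the transition state. The forecaster thought that the short tether would make the approach of C6 more demanding. Twisting the tether should also cost some oxygen conjugation with the ring. The isobutyl group next to C9 should add a small penalty. The ring nitrogen should help a little, since it should make the radical slightly more electrophilic. The forecaster reasoned that the ring constraint would make the forming bond slightly shorter than in an unconstrained addition.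

Now the geometry. Take the double bond, with C6-C5 at 1.32 Å at the path's reactant end. The saddle point has a C6-C5 distance of 1.34 Å at the saddle, beside C6-C9 of length 2.32 Å in the transition structure. The guess of 2.32 Å for C6-C9 turned out right to the printed digit. Both bonds are single in the drawn product, with C6-C9 of length 1.51 Å at the path's product end and C6-C5 at 1.48 Å at the product end of the path.

How high is the climb? The zero is the reactant-side minimum, with gas-phase electronic energy. Energies and geometries were computed with OrbMol v2 (a neural network potential). For this closure the calculation finds a barrier that comes to 8.3 kcal/mol. The blind forecast of 7.0 kcal/mol for the barrier lay 1.3 kcal/mol too low. The step closes with a reaction energy of -38.9 kcal/mol from the first minimum to the last. The path was traced from one starting conformer. The potential was fitted to ωB97M-V in def2-TZVPD.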